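`CC/[N:5]=[C:2](\C)[O:4][C:9](=O)C(F)F`

What is the barrier of the step below, and which other numbers does the same saddle point carry?

In the reactant, C2 carries a methyl group and stands between two heteroatoms: a double bond joins it to N5, which bears an ethyl group, and a single bond joins it to O4. O4 is also bonded to C9, the carbonyl carbon of an acyl group that ends in a difluoromethyl group. The step as drawn is `CC/[N:5]=[C:2](\C)[O:4][C:9](=O)C(F)F>>CC[N:5]([C:2](C)=[O:4])[C:9](=O)C(F)F`. The step drawn here, read from left to right, is a Mumm rearrangement.

N5-C9 forms and O4-C9 breaks, so the acyl group passes from O4 to N5. C2-O4 rises to a double bond and C2-N5 drops to a single bond. In the product, N5 carries the ethyl group and two carbonyl carbons, C2 and C9. C2 keeps its methyl group, with O4 now as its carbonyl oxygen, and C9 keeps its own carbonyl oxygen and its difluoromethyl group.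

Three questions are open. How high is the saddle point between these two structures? How does that height depend on the level of theory applied to the same geometries? What does a continuum solvent do to it?

Unless the sentence names something else, read every energy as electronic energy at ωB97M-V/def2-TZVP on geometries from B3LYP-D3(BJ)/def2-SVP in the gas phase and every barrier as measured from the reactant at its lowest located minimum. The calculation assigns the step a barrier of 12.1 kcal/mol at ωB97M-V/def2-TZVP//B3LYP-D3(BJ)/def2-SVP in the gas phase, in electronic energy, above the reactant at its lowest located minimum.

Now the level of theory is exchanged while the geometries stay. Level after level on the same structures (the saddle point and the minima on both sides, from B3LYP-D3(BJ)/def2-SVP), the barrier in electronic energy above the reactant at its lowest located minimum in the gas phase reads 11.4 kcal/mol at B3LYP-D3(BJ)/def2-SVP, 14.2 kcal/mol at M06-2X/def2-TZVP, 11.1 kcal/mol at ωB97X-D/6-311+G(d,p), 11.2 kcal/mol at ωB97X-D/def2-SVP and 12.1 kcal/mol at ωB97M-V/def2-TZVP. Three of these levels can also be set against the level that supplied the geometries. Set against B3LYP-D3(BJ)/def2-SVP, M06-2X/def2-TZVP//B3LYP-D3(BJ)/def2-SVP raises the barrier, counted from the reactant at its lowest located minimum, by 2.8 kcal/mol; both barriers are in electronic energy in the gas phase. Next, set against B3LYP-D3(BJ)/def2-SVP, ωB97X-D/6-311+G(d,p)//B3LYP-D3(BJ)/def2-SVP moves the barrier, counted from the reactant at its lowest located minimum, by 0.3 kcal/mol: the two values count as about the same; both barriers are in electronic energy in the gas phase. The third comparison runs the same way: set against B3LYP-D3(BJ)/def2-SVP, ωB97X-D/def2-SVP//B3LYP-D3(BJ)/def2-SVP moves the barrier, counted from the reactant at its lowest located minimum, by 0.2 kcal/mol: the two values count as about the same; both barriers are in electronic energy in the gas phase.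

The medium comes last. Going from the gas phase to a conductor-like polarizable continuum model of acetonitrile at B3LYP-D3(BJ)/def2-SVP, in electronic energy, lowers the barrier, counted from the reactant at its lowest located minimum, by 2.3 kcal/mol. With the second model, going from the gas phase to the SMD (solvation model based on density) continuum model of acetonitrile at B3LYP-D3(BJ)/def2-SVP, in electronic energy, lowers the barrier, counted from the reactant at its lowest located minimum, by 2.3 kcal/mol. The other solvent comes next: going from the gas phase to a conductor-like polarizable continuum model of toluene at B3LYP-D3(BJ)/def2-SVP, in electronic energy, lowers the barrier, counted from the reactant at its lowest located minimum, by 1.2 kcal/mol. Its second model completes the set: going from the gas phase to the SMD (solvation model based on density) continuum model of toluene at B3LYP-D3(BJ)/def2-SVP, in electronic energy, lowers the barrier, counted from the reactant at its lowest located minimum, by 1.7 kcal/mol.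

Where does the step lead? The two ends of the path remain to be compared.

The step has a -20.2 kcal/mol reaction energy at B3LYP-D3(BJ)/def2-SVP in the gas phase, in electronic energy, between the minima at the two ends of the path.

The calculation finds a -18.9 kcal/mol reaction energy at ωB97M-V/def2-TZVP//B3LYP-D3(BJ)/def2-SVP in the gas phase, in electronic energy, between the minima at the two ends of the path.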